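`C[C@H:6]1[CH:3]=[C:1](C=O)[CH2:2][C:8]1=[O:5]>>C/[CH:6]=[CH:3]/[C:1](C=O)=[CH2:2].[C-:8]#[O+:5]`
`C[C@H:6]1[CH:3]=[C:1](c2ccncc2)[CH2:2][C:8]1=[O:5]>>C/[CH:6]=[CH:3]/[C:1](c1ccncc1)=[CH2:2].[C-:8]#[O+:5]`

Each of the two reactions drawn here, read from left to right, is a cheletropic loss of carbon monoxide from a cyclic ketone to a diene.

Common to the formyl member and the 4-pyridyl member is the core of the reactant, a five-membered cyclic ketone with one carbon-carbon double bond in the ring and one methyl group on it. The carbonyl carbon C8 bears O5 and is bonded to C6 and C2. C6 is a stereocentre that carries the methyl group and one hydrogen, and C2 is a methylene carbon. The ring double bond joins C3, bonded to C6, and C1, bonded to C2. In both reactions C6-C8 and C2-C8 break, and no new bond to another atom forms. C6-C3 rises to a double bond, C1-C2 rises to a double bond, C8-O5 rises to a triple bond, and C3-C1 drops to a single bond. The one group that is changed stands on C1: a formyl group in the formyl member, and a 4-pyridyl group, attached through the ring carbon opposite the nitrogen, in the 4-pyridyl member. C1 is an end of neither breaking bond; it is bonded to C2, which is an end of C2-C8. The products are carbon monoxide, made up of C8 and O5, and an open-chain diene that keeps the methyl group on C6 and the changed group on C1.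

The numbers compared are barriers at B3LYP-D3(BJ)/def2-SVP in the gas phase; the two barriers have the same kind of zero: the reactant at its lowest located minimum; each structure is optimised at B3LYP-D3(BJ)/def2-SVP, and the harmonic frequencies are computed on it at the same level; which barrier is the lower is said only for gaps over 1.0 kcal/mol; to get the zero-point-corrected energy, the harmonic vibrations' zero-point energy is added to the electronic energy. The barriers in electronic energy are 49.6 kcal/mol for the formyl member and 52.6 kcal/mol for the 4-pyridyl member: the formyl member has the lower barrier, by 3.0 kcal/mol. In the zero-point-corrected energy, the formyl member has a barrier of 47.0 kcal/mol and the 4-pyridyl member one of 49.9 kcal/mol; the formyl member's is the lower by 2.9 kcal/mol. With the change of the kind of energy the formyl member's barrier moves by -2.6 kcal/mol and the 4-pyridyl member's by -2.7 kcal/mol: the gap (the 4-pyridyl member's barrier less the formyl member's) goes from +3.0 kcal/mol to +2.9 kcal/mol and so moves by 0.1 kcal/mol. Across 320 counted pairs of 264 reactions in this class, a single barrier moves by a median of 2.6 kcal/mol, the gap of a pair by a median of 0.1 kcal/mol, signs left aside; eight of ten gaps stay within 0.2 kcal/mol; where the gap is called in electronic energy, in 131 pairs, the order holds in the zero-point-corrected energy in 125, turns in none and is too close to call in 6; the count takes in this pair too. With a further pair of the class in view, the gap in the zero-point-corrected energy is usually found within 0.2 kcal/mol of the gap in electronic energy; the barriers themselves move at least twice as far: 2.6 kcal/mol in the median against 0.1 kcal/mol; these numbers leave aside how near the harmonic treatment comes to the truth. With 0.1 kcal/mol, the move of this pair's gap lies within the allowance of 0.2 kcal/mol; and the order stands: the lower barrier is the formyl member's in electronic energy and in the zero-point-corrected energy.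

How often such an estimate holds was counted on some computed cases of the class; for further cases it may hold less often.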